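In `Fc1cccc([N:6]=[N+:3]=[N-:7])c1.C[C:8]#[C:4]Br>>C[c:8]1[n:6](-c2cccc(F)c2)[n:3][n:7][c:4]1Br`, the groups at the reacting atoms can be read directly from the drawing. The azide `Fc1cccc([N:6]=[N+:3]=[N-:7])c1` carries one substituent, an aryl ring bonded through N6, and that ring bears a fluorine meta to the carbon attached to N6. Its three nitrogens form a chain in the sequence N6, N3, N7: the central N3 carries the formal positive charge, while the terminal N7 carries the formal negative charge and has no substituent. The alkyne `C[C:8]#[C:4]Br` has a methyl group on C8 and a bromine atom on C4, and each of these two carbons is without hydrogen. As drawn, from left to right, this step is a 1,3-dipolar cycloaddition of an azide to an alkyne.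

The two ends of the nitrogen chain, N6 and N7, meet the two alkyne carbons, and two bonds form. N6-C8 joins the aryl-bearing nitrogen to the methyl-bearing carbon. N7-C4 joins the terminal nitrogen to the bromine-bearing carbon. This pairing of atoms is the orientation given in the drawn reaction. The fluorine stays on the aryl ring, at a position remote from the bonds that change. Every atom of both reactants appears in the product, and nothing is lost. C8-C4, a triple bond in the alkyne, becomes a bond within a ring. The product `C[c:8]1[n:6](-c2cccc(F)c2)[n:3][n:7][c:4]1Br` is a five-membered ring of three nitrogens and two carbons, closed by the two new bonds and drawn with formal charges on none of its atoms. In it, N6 bears the aryl ring, C8 the methyl group and C4 the bromine.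

Gas phase, electronic energies, barriers from the separated molecules; the geometries come from B3LYP-D3(BJ)/def2-SVP. At M06-2X/def2-TZVP this step's barrier is 24.8 kcal/mol, at ωB97M-V/def2-TZVP 21.6 kcal/mol: a move by -3.2 kcal/mol. Eight of ten of the 125 steps of its class computed alike show a move between -3.2 kcal/mol and -2.3 kcal/mol, with a median of -2.7 kcal/mol: this step lies at the lower edge of that span. The barrier at M06-2X/def2-TZVP with the class's median added came within 0.5 kcal/mol of the barrier at ωB97M-V/def2-TZVP in eight of ten or more of these steps: allow for as much on a next step of the class. On this step itself 24.8 kcal/mol with the median added gives 22.1 kcal/mol, 0.5 kcal/mol from the 21.6 kcal/mol at ωB97M-V/def2-TZVP: within that allowance.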